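The trifluoromethyl member: `CC(=O)[N-:1]/[N+:2](C)=[N:5]/C(F)(F)F.FC(F)(F)[C:8]#[CH:6]>>CC(=O)[N:1]1[N:2](C)[N:5](C(F)(F)F)[CH:6]=[C:8]1C(F)(F)F`. The chloro member: `CC(=O)[N-:1]/[N+:2](C)=[N:5]/C(F)(F)F.Cl[C:8]#[CH:6]>>CC(=O)[N:1]1[N:2](C)[N:5](C(F)(F)F)[CH:6]=[C:8]1Cl`.

Each of the two reactions drawn here, read from left to right, is a 1,3-dipolar cycloaddition of an azimine to an alkyne.

The single change between the two: the group on C8 of the alkyne, a trifluoromethyl group in the trifluoromethyl member and a chlorine atom in the chloro member. Everything else is identical. The azimine is an open chain of three nitrogens, N1, N2 and N5. N1 carries an acetyl group and the formal minus charge. N2, the middle nitrogen, carries a methyl group and the formal plus charge, and it is double-bonded to N5. N5 carries a trifluoromethyl group of its own, present in both members and separate from the group that varies. Watch the labels here. The alkyne is terminal: C6 carries a hydrogen, C8 carries the varied group, and C6-C8 is the triple bond. Two bonds form, N5-C6 and N1-C8, joining the two ends of the azimine to the two alkyne carbons. No bond breaks as drawn. N5-N2 drops to a single bond, and C6-C8 drops to a double bond. The varied group sits directly on a reacting atom: C8 is one end of the new N1-C8 bond. The products are neutral rings of five atoms, in the order N1, N2, N5, C6, C8, and each ring atom keeps its substituent.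

No structure is optimised anew for the other kind of energy: geometries and harmonic frequencies are those of B3LYP-D3(BJ)/def2-SVP; either member's barrier starts from the separated molecules; two barriers that lie 1.0 kcal/mol or less apart count as too close to call; every barrier below is computed at B3LYP-D3(BJ)/def2-SVP in the gas phase; 298.15 K and 1 atm, ideal gas, are the conditions of the free energies; at the saddle point the two molecules move as one: of two molecules' translation and rotation only one molecule's is left, and the free energy counts that loss where the electronic energy does not.

In electronic energy the barrier is 6.4 kcal/mol for the trifluoromethyl member and 9.9 kcal/mol for the chloro member; the gap is 3.5 kcal/mol, and the lower barrier is the trifluoromethyl member's.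

In free energy, the trifluoromethyl member has a barrier of 20.7 kcal/mol and the chloro member one of 22.8 kcal/mol; the gap is 2.1 kcal/mol, and the lower barrier is the trifluoromethyl member's.

The barriers move by +14.3 kcal/mol for the trifluoromethyl member and by +12.9 kcal/mol for the chloro member between electronic energy and free energy; taken as the chloro member's barrier less the trifluoromethyl member's, the gap is +3.5 kcal/mol in electronic energy and +2.1 kcal/mol in free energy, a move of 1.4 kcal/mol.

Among 532 counted pairs that 359 reactions of the class form, 13.1 kcal/mol is the median size of a barrier's move and 0.5 kcal/mol that of a gap's; eight of ten gaps move by 1.0 kcal/mol or less; where the gap is called in electronic energy, in 355 pairs, the order holds in free energy in 315, turns in 1 and is too close to call in 39; this pair is one of those counted.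

Where a further pair of the class comes in, what the gap is in electronic energy serves as the estimate in free energy, and eight of ten stay within 1.0 kcal/mol of that; a single barrier is another matter: its median move, 13.1 kcal/mol, is at least twice the gap's, 0.5 kcal/mol; how true the harmonic treatment is lies outside these numbers.

For this pair the gap's move is 1.4 kcal/mol: beyond the 1.0 kcal/mol that covers eight cases of ten; the pair's order holds: the trifluoromethyl member has the lower barrier in electronic energy and in free energy.

How often such an estimate holds was counted on some computed cases of the class; for further cases it may hold less often.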